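A synthetic chemist reads the scheme for what sits at the reacting atoms, and here there is a carboxyl group at one end of a four-carbon chain and a vinyl group at the other: `O[C:6](CC=[CH2:7])=[O:1]>>O[C:6]1([OH:1])CC=[CH:7]1`. The steps of its class are taken from two public data sets and computed anew: those in which the same pattern of bonds between the same elements forms, breaks and changes in order.

The reactant is a carboxylic acid with a terminal alkene. C6 is the carboxyl carbon, and as drawn it carries three groups: a hydroxyl group, the carbonyl oxygen O1 in a double bond, and the methylene group of the chain. That methylene group is the single carbon between C6 and the alkene, and it is bonded to the inner alkene carbon, which bears one hydrogen and has no label. C7 is the outer alkene carbon. It bears two hydrogens, one of them H7, and nothing else apart from its double bond. The two reacting carbons therefore stand at opposite ends of the chain, three bonds apart.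

Four atoms take part: C6, O1, C7 and H7. The C7-H7 bond breaks and the O1-H7 bond forms, which moves H7 from the alkene carbon to the carbonyl oxygen. In the same step the C6-C7 bond forms, joining the two ends of the chain, and C6-O1 drops to a single bond. At the saddle point these atoms form a ring of four atoms. The hydroxyl group already on C6 is a bystander, and so is the methylene group.

The product is a cyclobutene, with a new ring of four carbons: C6 now bears two hydroxyl groups, and C7 bears one hydrogen and keeps its double bond to the inner alkene carbon.

Both barriers are electronic energies in the gas phase, counted from the minimum at the reactant end of the path, on geometries from B3LYP-D3(BJ)/def2-SVP. The barrier of this step: 89.4 kcal/mol at M06-2X/def2-TZVP; 87.5 kcal/mol at ωB97M-V/def2-TZVP; the move, -1.9 kcal/mol. The class's own record, 95 steps computed alike: a median move of -0.4 kcal/mol, eight of ten from -1.8 kcal/mol to +0.6 kcal/mol: this step lies under the lower end of that span. The class's median move, -0.4 kcal/mol, is small: what counts on a next step of this class computed alike is the allowance: the barrier at M06-2X/def2-TZVP with the median added came within 1.4 kcal/mol of the barrier at ωB97M-V/def2-TZVP in eight of ten or more of these steps. For this step the sum is 89.0 kcal/mol and the barrier at ωB97M-V/def2-TZVP 87.5 kcal/mol: 1.5 kcal/mol apart, outside the allowance; with nothing added the two barriers lie 1.9 kcal/mol apart; this step is one of the 95 steps counted.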